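`CC(C)(C)[N:5]=[N+:1]=[N-:8].C1[CH:6]=[CH:3]1>>CC(C)(C)[N:5]1[N:1]=[N:8][C@@H:3]2C[C@H:6]12`

`C[Si](C)(C)[N:5]=[N+:1]=[N-:8].C1[CH:6]=[CH:3]1>>C[Si](C)(C)[N:5]1[N:1]=[N:8][C@@H:3]2C[C@H:6]12`

Each of the two reactions drawn here, read from left to right, is a 1,3-dipolar cycloaddition of an azide to an alkene.

The tert-butyl member and the trimethylsilyl member start from the same alkene, cyclopropene, a ring of three carbons in which C3 and C6 are joined by a double bond and the third carbon is a methylene. Each also uses an organic azide, a chain of three nitrogens: N5 carries the substituent, N1 in the middle carries a formal plus charge, and N8 at the end carries a formal minus charge. The bond changes are the same in the two. N5-C6 forms and N8-C3 forms, so the two ends of the chain close onto the alkene carbons. N5-N1 drops to a single bond, and C6-C3 drops to a single bond. No connection between atoms breaks. The one difference is the group on N5. In the tert-butyl member it is a carbon bearing three methyl groups; in the trimethylsilyl member it is a silicon bearing three methyl groups. In each, that group sits directly on a reacting atom, one that gains a bond to C6. Each product is a bicycle: a five-membered ring of N5, N1, N8, C3 and C6, with a double bond between N1 and N8, fused along C3-C6 to the three-membered carbon ring.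

Both members' barriers are counted from the separated molecules; the barriers are told at B3LYP-D3(BJ)/def2-SVP, in the gas phase, all of them; both kinds of energy are asked on one set of geometries, optimised at B3LYP-D3(BJ)/def2-SVP, with the harmonic frequencies from there; at 1.0 kcal/mol or less a gap counts as too close to call; the free energies are for 298.15 K, each molecule taken as an ideal gas at 1 atm; two freely moving molecules have become one body at the saddle point, which trades translation and rotation for vibration, and the free energy counts this trade where the electronic energy does not. In electronic energy the calculation gives 9.4 kcal/mol for the tert-butyl member and 10.8 kcal/mol for the trimethylsilyl member; the gap is 1.4 kcal/mol, and the lower barrier is the tert-butyl member's. In free energy one finds a barrier of 21.9 kcal/mol for the tert-butyl member and of 23.8 kcal/mol for the trimethylsilyl member; the gap is 1.9 kcal/mol, and the lower barrier is the tert-butyl member's. Going from electronic energy to free energy, the barrier of the tert-butyl member moves by +12.5 kcal/mol, that of the trimethylsilyl member by +13.0 kcal/mol; the trimethylsilyl member's barrier less the tert-butyl member's makes a gap of +1.4 kcal/mol before the change and of +1.9 kcal/mol after, a move of 0.5 kcal/mol. With 490 pairs of 505 reactions of this class counted, a gap moves by 0.5 kcal/mol in the median where a barrier moves by 13.8 kcal/mol (sizes alone), and by 1.0 kcal/mol or less in eight pairs of ten; the order that is called in electronic energy, in 278 pairs, stands in free energy in 222, is turned round in none and is too close to call in 56; the count holds this pair too. With a further pair of the class in view, the gap in free energy is estimated as the gap in electronic energy, plus or minus 1.0 kcal/mol in eight cases of ten; against a gap's 0.5 kcal/mol, a barrier's own median move is 13.8 kcal/mol: twice as much or more; these numbers are on the change of the kind of energy alone, not on how true the harmonic treatment is. The gap of this pair moves by 0.5 kcal/mol, which lies within the 1.0 kcal/mol of eight in ten; the order of the two holds, with the tert-butyl member the lower in electronic energy as in free energy.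

How often such an estimate holds was counted on some computed cases of the class; for further cases it may hold less often.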